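At what distance do the two ends of this open chain meet at the transition state? The step as drawn is `CC(C)O/[C:7]([CH:1]=[CH2:3])=[CH:5]/[C:6](C)=[C:4]=O>>CC(C)O[C:7]1=[CH:1][CH2:3][C:4](=O)[C:6](C)=[CH:5]1`. As drawn, from left to right, this step is a six-electron ring closure of a dienylketene to a cyclohexa-2,4-dienone.

Exactly one bond forms, C4-C3, joining the central carbon of the ketene to the terminal methylene of the vinyl group. C1-C3 drops to a single bond and C7-C1 rises to a double bond. C5-C7 drops to a single bond, C6-C5 rises to a double bond, and C4-C6 drops to a single bond; the carbon-oxygen double bond on C4 is drawn alike on both sides. An isopropoxy group sits on C7 and a methyl group on C6, so neither substituent stands on an atom of the new bond, although C6 is bonded to C4 and C7 to C1. How far has C4-C3 come at the saddle point, where do the other bonds stand there, and do the two joining carbons change their charge?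

By bond order is meant the Wiberg bond order in the IAO basis, by charge the IAO charge, at B3LYP-D3(BJ)/def2-SVP. The optimised structure has C4-C3 at 2.21 Å at the transition state, set against C4-C3 at 1.53 Å at the product end of the path. C4-C3 stands at 28% of its change in bond order at the transition state, with a C4-C3 bond order of 0.28. The three bonds that end as single bonds show a C4-C6 bond order of 1.45, a C5-C7 bond order of 1.49 and a C1-C3 bond order of 1.62. The two that end as double bonds show a C6-C5 bond order of 1.24 and a C7-C1 bond order of 1.21.

The ketene end of the new bond has 0.41 e on C4 at the reactant end of the path and 0.37 e on C4 at the transition state. The methylene end has -0.28 e on C3 at the reactant end of the path and -0.32 e on C3 at the transition state.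

Where on the path does this structure lie? This is an early transition state. Along the path the bonds change in one stage.

How high is the climb, and where does the step end? For the energies, the level is ωB97M-V/def2-TZVP//B3LYP-D3(BJ)/def2-SVP in the gas phase and the energies are given in electronic energy, unless something else is named; a barrier is counted from the minimum at the reactant end of the path. The calculation places the closure at a barrier in electronic energy above the minimum at the reactant end of the path at ωB97M-V/def2-TZVP//B3LYP-D3(BJ)/def2-SVP in the gas phase that comes to 12.7 kcal/mol. The step ends with a reaction energy in electronic energy between the minima at the two ends of the path at ωB97M-V/def2-TZVP//B3LYP-D3(BJ)/def2-SVP in the gas phase that comes to -33.5 kcal/mol.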